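Both paths start from one pair of molecules, `CS(=O)(=O)[N:3]=[N+:1]=[N-:7]` and `C[Se][CH:8]=[CH2:2]`, and a sceptic begins by asking what actually differs between them. In the first molecule, three nitrogens stand in a chain: N3 carries the methylsulfonyl group, N1 stands in the middle and N7 is the terminal nitrogen. In the second, C8 carries the methylselenyl group and C2 is a methylene end, and a double bond joins the two carbons.

Each end of the nitrogen chain must bond to one of these carbons, and a ring of five atoms closes. That can happen in two ways. On the path named substituted carbon at terminal nitrogen, N7-C8 forms and N3-C2 forms: `CS(=O)(=O)[N:3]=[N+:1]=[N-:7].C[Se][CH:8]=[CH2:2]>>C[Se][C@@H:8]1[N:7]=[N:1][N:3](S(C)(=O)=O)[CH2:2]1`. On the path named substituted carbon at substituted nitrogen, N3-C8 forms and N7-C2 forms: `CS(=O)(=O)[N:3]=[N+:1]=[N-:7].C[Se][CH:8]=[CH2:2]>>C[Se][C@@H:8]1[N:3](S(C)(=O)=O)[N:1]=[N:7][CH2:2]1`. On both paths, N3-N1 drops to a single bond, and the carbon-carbon double bond drops to a single bond as well. The atoms of the ring are identical; only the pairing of its ends differs.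

For what comes next, by bond order is meant the Wiberg bond order in the IAO basis, by charge the IAO charge, at B3LYP-D3(BJ)/def2-SVP. Three questions are open. At each transition state, how far has each new bond come? How high is each barrier, counted from the shared pair of molecules? And what distinguishes the two transition states?

Bond progress needs to be known for each pairing in turn. Starting with the terminal-nitrogen pairing, N3-C2 has covered 37% of the way to its product bond order at the transition state of the substituted carbon at terminal nitrogen path, while N7-C8 has covered 34% of the way to its product bond order. For the other pairing, N3-C8 has covered 24% of the way to its product bond order at the transition state of the substituted carbon at substituted nitrogen path, while N7-C2 has covered 45% of the way to its product bond order.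

Energies need a convention before they can be compared: energies are given in electronic energy at ωB97M-V/def2-TZVP//B3LYP-D3(BJ)/def2-SVP in the gas phase and a barrier is counted from the separated molecules, unless something else is named. With that fixed, the calculation sets the two saddle points side by side: going from the substituted carbon at terminal nitrogen path to the substituted carbon at substituted nitrogen path lowers the barrier in electronic energy above the separated molecules at ωB97M-V/def2-TZVP//B3LYP-D3(BJ)/def2-SVP in the gas phase by 2.6 kcal/mol, from 20.5 kcal/mol to 17.9 kcal/mol. The verdict on the two paths can now be stated: the substituted carbon at substituted nitrogen path is favoured over the substituted carbon at terminal nitrogen path, of the paths computed.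

What separates the two transition states? Take the balance between the new bonds. On one side, at the transition state of the substituted carbon at terminal nitrogen path, N3-C2 and N7-C8 are about equally far along. On the other, at the transition state of the substituted carbon at substituted nitrogen path, N7-C2 is further along than N3-C8. Are these structures close to the starting molecules? The transition state is early in both paths.

The charges are the next thing to check, beginning with the nitrogen that carries the methylsulfonyl group. The charge on N3 at the transition state of the substituted carbon at terminal nitrogen path, -0.46 e, is more positive than that at the transition state of the substituted carbon at substituted nitrogen path, -0.50 e. At the terminal nitrogen, the charge on N7 at the transition state of the substituted carbon at terminal nitrogen path, -0.11 e, and that at the transition state of the substituted carbon at substituted nitrogen path, -0.13 e, are about the same.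

Do the two products differ in energy? The reaction energy in electronic energy between the separate, relaxed molecules of the two sides at ωB97M-V/def2-TZVP//B3LYP-D3(BJ)/def2-SVP in the gas phase on the substituted carbon at terminal nitrogen path, -29.7 kcal/mol, and that on the substituted carbon at substituted nitrogen path, -29.5 kcal/mol, are about the same.

One last question remains: how does the comparison look with the method behind the geometries? The barrier in electronic energy above the separated molecules at B3LYP-D3(BJ)/def2-SVP in the gas phase on the substituted carbon at substituted nitrogen path, 9.3 kcal/mol, is lower than that on the substituted carbon at terminal nitrogen path, 12.0 kcal/mol.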